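`COC(=O)[C@@]1(NC(C)=O)C[C@H:7]2[CH:9]=[CH:5][C@@H:1]1[C:3](=O)[O:4]2`

The bonds to break are C1-C3 and C7-O4, in `COC(=O)[C@@]1(NC(C)=O)C[C@H:7]2[CH:9]=[CH:5][C@@H:1]1[C:3](=O)[O:4]2>>O=[C:3]=[O:4].COC(=O)[C@@]1(NC(C)=O)C[CH:7]=[CH:9][CH:5]=[CH:1]1`.

The step drawn here, read from left to right, is a retro-Diels-Alder loss of carbon dioxide from the bicyclic adduct of a 2-pyrone and an alkene.

On the left stands one molecule, `COC(=O)[C@@]1(NC(C)=O)C[C@H:7]2[CH:9]=[CH:5][C@@H:1]1[C:3](=O)[O:4]2`. Its carbocycle has six atoms, with C1 and C7 across the ring from each other. A bridge of two atoms spans them: C3, which carries a carbonyl oxygen, and O4, the ring oxygen of a lactone. One path through the carbocycle from C1 to C7 runs along the double bond C5-C9. The other runs through a quaternary carbon and a methylene group.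

On the right stand two molecules. One is carbon dioxide, `O=[C:3]=[O:4]`, which is the bridge set free: C3 and O4 leave with the carbonyl oxygen on C3, and O4-C3 rises to a double bond. The other is `COC(=O)[C@]1(NC(C)=O)[CH:1]=[CH:5][CH:9]=[CH:7]C1`, the six-membered carbocycle with two double bonds in it. C1-C5 rises to a double bond. C9-C7 rises to a double bond. C5-C9 drops to a single bond. No new bond joins atoms that were apart on the left: each double bond on the right lies along a link already drawn there.

C1 and C7 each carry one hydrogen. Both are drawn as stereocentres on the left, and neither is one on the right. The methyl ester and the acetamido group share the quaternary carbon, which is bonded to C1, so the double bond at C1 ends right beside them. The methylene group stands beside C7.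

The class is one in which one molecule becomes two; the two reaction energies told here are taken between the separate, relaxed molecules of the two sides, as the product side's energy less the reactant side's; everything here is at B3LYP-D3(BJ)/def2-SVP in the gas phase, the geometries and harmonic frequencies too; each species counts as an ideal gas at 1 atm, 298.15 K. This step's reaction energy: -2.4 kcal/mol in electronic energy, -17.5 kcal/mol in free energy; the correction is -15.1 kcal/mol. One molecule ends as two, so vibration has turned into free motion: the entropy term alone comes to -12.7 kcal/mol; beside the entropy term stands -2.4 kcal/mol of zero-point energy and thermal enthalpy. For the 8,144 computed steps of whatever class in which one molecule becomes two, the largest with 24 non-hydrogen atoms, around a median of -15.1 kcal/mol, four in five of the corrections lie from -17.1 kcal/mol to -13.3 kcal/mol; for a similar step of a class not counted here: take 15.1 kcal/mol off its electronic reaction energy; margin 2.0 kcal/mol. The margin is too narrow for some kinds of splitting, though, which take off about 18 kcal/mol. The 384 steps counted for this class have their median correction at -15.2 kcal/mol, and four in five of the corrections lie between -15.6 kcal/mol and -14.8 kcal/mol; this step lies inside that range. For a further step of the class: take 15.2 kcal/mol off its electronic reaction energy to obtain the one in free energy; margin 0.4 kcal/mol, as far as that range reaches from the median; the margins told here describe the correction's spread, not the reaction energy's accuracy. On this step the rule by the count of molecules gives -17.5 kcal/mol, which is the computed value to the tenth. The class's rule on this step: -2.4 kcal/mol less 15.2 kcal/mol gives -17.6 kcal/mol, 0.1 kcal/mol from the computed -17.5 kcal/mol, inside the class's margin of 0.4 kcal/mol; of the two the rule by the count of molecules lands nearer.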